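Student: What does this nitrile sulfide do with this alkyne, and how high is the barrier for it?

Tutor: Let us begin with the reaction as drawn: `Fc1ccccc1[C:8]#[N+:9][S-:5].C[C:6]#[C:3]C(F)(F)F>>C[c:6]1[c:8](-c2ccccc2F)[n:9][s:5][c:3]1C(F)(F)F`. On the left partner, C8 carries a fluorophenyl group, and the fluorine stands on the ring carbon next to the one bonded to C8. C8 is triply bonded to N9, which bears a formal positive charge, and N9 is bonded to S5, which bears a formal negative charge. So the chain runs carbon, nitrogen, sulfur, and its two ends are C8 and S5. On the right partner, C6 and C3 are the two carbons of the triple bond. C6 carries a methyl group and C3 carries a trifluoromethyl group. The two ends of the alkyne therefore differ, and the drawn product tells us how the partners are joined: C6, the methyl carbon, is bonded to C8, and C3, the trifluoromethyl carbon, is bonded to S5.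

Now read across the arrow. C8-C6 forms and S5-C3 forms, two new bonds in the same step, and each end of the chain takes one carbon of the alkyne. The product has a ring of five atoms: one sulfur, one nitrogen and three carbons, which makes it an isothiazole. The sulfur-nitrogen bond is present on both sides of the arrow. Around the ring, the methyl carbon stands between the carbon with the fluorophenyl group and the carbon with the trifluoromethyl group. How high is the pass between the two sides of this arrow?

No structure was relaxed in a solvent: each number there rests on single points at the gas-phase geometries and is set against the gas phase; energies are electronic, at B3LYP-D3(BJ)/def2-SVP, the barrier counted from the complex of the two partners; 0.5 kcal/mol or less counts as about the same. For this step the calculation gives a barrier of 17.6 kcal/mol in the gas phase. For acetonitrile, the conductor-like model lowers the barrier by 0.4 kcal/mol; SMD raises it by 0.2 kcal/mol: both count as about the same as in the gas phase. For toluene, the conductor-like model lowers the barrier by 0.1 kcal/mol; SMD raises it by 0.6 kcal/mol: the first counts as about the same as in the gas phase. In the conductor-like model the barrier comes out about the same in acetonitrile and in toluene: 0.3 kcal/mol apart. The charges are IAO charges. The labelled atoms are C8, N9 and S5 of the nitrile sulfide chain and C6 and C3 of the alkyne; at them C8-C6 and S5-C3 form, while C8-N9 and C6-C3 go from triple bonds as drawn to bonds of the ring. Signs aside, the labelled atoms bear about as much charge at the transition state as at the reactant end of the path. Of every 100 steps computed alike whose labelled atoms bear about as much charge, signs aside, at the transition state, acetonitrile in the conductor-like model lowers the barrier in 48, leaves it about the same in 35 and raises it in 17: this step is one of the 35 with about the same barrier; in SMD acetonitrile leaves this step's barrier about the same.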